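`C[C:5]1(O)[NH:1][C:8](=O)[CH2:4]1`

Let us draw the ring of atoms in which the bonds change: N1, C5, C4 and C8, the four reacting atoms that form a ring at the saddle point. The starting molecule is `C[C:5]1(O)[NH:1][C:8](=O)[CH2:4]1`. C5 carries a methyl group and a hydroxyl group, C8 carries the carbonyl oxygen, C4 is a methylene and N1 bears one hydrogen. The whole step is `C[C:5]1(O)[NH:1][C:8](=O)[CH2:4]1>>[H]/[N:1]=[C:5](\C)O.O=[C:8]=[CH2:4]`.

We read the changes off the drawing. C5-C4 breaks. N1-C8 breaks. These two bonds lie opposite each other, so the molecule comes apart into two fragments. In one fragment, C5-N1 rises to a double bond, and we get `[H]/[N:1]=[C:5](\C)O`, with the methyl and hydroxyl groups still on C5. In the other fragment, C4-C8 rises to a double bond, and we get `C=C=O`.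

The saddle point and the minima on both sides of it are optimised at B3LYP-D3(BJ)/def2-SVP; each other level we look at is a single point on those geometries.

What do we want to know, then? How high is the climb to this saddle point? By how much does that number move when the level is changed? And how does the energy at the product end of the path compare from level to level?

Before any energy goes on the board, we fix our convention: unless something else is named, an energy here is an electronic energy at B3LYP-D3(BJ)/def2-SVP in the gas phase, and a barrier is counted from the minimum at the reactant end of the path.

Now the barriers. The calculation tells us that on the geometries optimised at B3LYP-D3(BJ)/def2-SVP, the saddle point's and those of the minima on both sides, the barrier in electronic energy above the minimum at the reactant end of the path in the gas phase comes to 49.7 kcal/mol at B3LYP/def2-SVP, 52.5 kcal/mol at M06-2X/def2-TZVP and 49.1 kcal/mol at B3LYP-D3(BJ)/def2-SVP.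

Next we write down the reaction energies, taking the levels one by one. At the geometry's own level the calculation gives a reaction energy of 21.7 kcal/mol in electronic energy between the minima at the two ends of the path at B3LYP-D3(BJ)/def2-SVP in the gas phase. With the dispersion term left out it gives a reaction energy of 20.8 kcal/mol in electronic energy between the minima at the two ends of the path at B3LYP/def2-SVP//B3LYP-D3(BJ)/def2-SVP in the gas phase. With the other functional it gives a reaction energy of 19.7 kcal/mol in electronic energy between the minima at the two ends of the path at M06-2X/def2-TZVP//B3LYP-D3(BJ)/def2-SVP in the gas phase.

Now we come to the shifts of the barrier against the geometry's own level. The calculation finds that going from B3LYP-D3(BJ)/def2-SVP to B3LYP/def2-SVP//B3LYP-D3(BJ)/def2-SVP, in electronic energy in the gas phase, moves the barrier, counted from the minimum at the reactant end of the path, by 0.6 kcal/mol, which counts as about the same. It also finds that going from B3LYP-D3(BJ)/def2-SVP to M06-2X/def2-TZVP//B3LYP-D3(BJ)/def2-SVP, in electronic energy in the gas phase, raises the barrier, counted from the minimum at the reactant end of the path, by 3.4 kcal/mol.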